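Which groups sit on or next to the reacting atoms can be read off the reaction as drawn, `O=c1o[cH:8][c:9](C(F)(F)F)[cH:6][cH:5]1.c1coc([C:1]#[CH:2])n1>>O=C1O[C@@H:8]2[C:9](C(F)(F)F)=[CH:6][C@H:5]1[CH:2]=[C:1]2c1ncco1`. As drawn, from left to right, this step is a Diels-Alder reaction of a 2-pyrone with an alkyne.

What surrounds the diene? The pyrone is a six-membered ring of five carbons and one oxygen, and its diene runs C5, C6, C9, C8. C5 stands next to the carbonyl carbon of the ring ester, and C8 is bonded to the ring oxygen. C9 carries the trifluoromethyl group, while C5, C6 and C8 each carry one hydrogen.

What does the alkyne bring? Its triple bond joins C1 and C2. C2 is the terminal carbon and carries one hydrogen. C1 carries an oxazole, a five-membered ring with one oxygen and one nitrogen, attached through the ring carbon between those two atoms.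

Which atoms are joined? Two bonds form, C5-C2 and C8-C1. The terminal alkyne carbon thus meets the pyrone carbon next to the carbonyl group, and the carbon bearing the oxazole meets the pyrone carbon on the ring oxygen.

What becomes of the bonds already there? As drawn, the pyrone has double bonds at C5-C6 and C9-C8, with the single bond C6-C9 between them. C5-C6 drops to a single bond, C9-C8 drops to a single bond, and C6-C9 rises to a double bond. The triple bond C2-C1 drops to a double bond.

What is new in the product, `O=C1O[C@H:8]2[C:1](c3ncco3)=[CH:2][C@@H:5]1[CH:6]=[C:9]2C(F)(F)F`? It is bicyclic: a new six-membered carbon ring of C5, C6, C9, C8, C1 and C2 is bridged across C5 and C8 by the ring ester. C5 now bears C2 and C8 now bears C1, and each keeps its hydrogen.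

The geometries come from B3LYP-D3(BJ)/def2-SVP; the barriers, electronic energies in the gas phase, count from the separated molecules. -9.7 kcal/mol: by so much this step's barrier moves from B3LYP/def2-SVP, 23.6 kcal/mol, to B3LYP-D3(BJ)/def2-SVP, 13.9 kcal/mol. Eight of ten of the 77 steps of its class computed alike show a move between -11.0 kcal/mol and -8.9 kcal/mol, with a median of -10.0 kcal/mol: this step lies inside that span. For a next step of this class computed alike: add the class's median to the barrier at B3LYP/def2-SVP and allow for 1.1 kcal/mol: in eight of ten or more of these steps the sum lay that near the barrier at B3LYP-D3(BJ)/def2-SVP. On this step itself 23.6 kcal/mol with the median added gives 13.6 kcal/mol, 0.3 kcal/mol from the 13.9 kcal/mol at B3LYP-D3(BJ)/def2-SVP: within that allowance; taken as it is, the barrier at B3LYP/def2-SVP misses that at B3LYP-D3(BJ)/def2-SVP by 9.7 kcal/mol; this step is itself among the 77 steps counted.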